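Start with what you can read off the drawing, and keep your eye on the labels: `C[C:7]([CH3:2])=[C:9](C)/[CH:6]=[N:4]/c1cccc(C#N)c1>>C[C:7](=[CH2:2])/[C:9](C)=[CH:6]\[NH:4]c1cccc(C#N)c1`. What sits on the reacting atoms? C2 is a methyl carbon and carries H2. It hangs on C7, which also bears a second methyl group and a double bond to C9. C9 holds a third methyl group and C6. C6 carries one hydrogen and a double bond to N4, and N4 bears a phenyl ring with a cyano group in the meta position.

So which bonds have to change? H2-C2 breaks and H2-N4 forms. Compare the two sides and you see the rest: C2-C7 rises to a double bond, C9-C6 rises to a double bond, C7-C9 drops to a single bond and C6-N4 drops to a single bond. The step drawn here, read from left to right, is a [1,5] sigmatropic shift of hydrogen from a methyl group, cis to the imine carbon and facing the lone pair of nitrogen, to the nitrogen of a 1-azadiene, giving a dienamine.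

Where do the geometries come from? The saddle point and the minima on both sides were optimised at B3LYP-D3(BJ)/def2-SVP, and every other level is a single point on those geometries. Now you can ask two questions. How high is the barrier at each level? And what separates the levels, in kilocalories per mole?

Unless something else is named, barriers are counted from the reactant at its lowest located minimum and given in electronic energy, in the gas phase, at B3LYP-D3(BJ)/def2-SVP. Begin with the geometry's own level: the step costs a barrier of 23.7 kcal/mol above the reactant at its lowest located minimum, in electronic energy at B3LYP-D3(BJ)/def2-SVP in the gas phase. Now take the single points in turn. The first of them gives a barrier of 27.4 kcal/mol above the reactant at its lowest located minimum, in electronic energy at M06-2X/6-311+G(d,p)//B3LYP-D3(BJ)/def2-SVP in the gas phase. The next one comes out with a barrier of 25.3 kcal/mol above the reactant at its lowest located minimum, in electronic energy at ωB97X-D/def2-SVP//B3LYP-D3(BJ)/def2-SVP in the gas phase.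

What about the two ends of the path? For the geometry's own level, you find a 0.0 kcal/mol reaction energy between the reactant and the product, each at its lowest located minimum, in electronic energy at B3LYP-D3(BJ)/def2-SVP in the gas phase. The first single point has a 0.1 kcal/mol reaction energy between the reactant and the product, each at its lowest located minimum, in electronic energy at M06-2X/6-311+G(d,p)//B3LYP-D3(BJ)/def2-SVP in the gas phase. The next one has a -0.3 kcal/mol reaction energy between the reactant and the product, each at its lowest located minimum, in electronic energy at ωB97X-D/def2-SVP//B3LYP-D3(BJ)/def2-SVP in the gas phase.

Back to the saddle point, then. What separates each single point from the geometry's own level? Take them in the same order. In electronic energy in the gas phase, the change from B3LYP-D3(BJ)/def2-SVP to M06-2X/6-311+G(d,p)//B3LYP-D3(BJ)/def2-SVP raises the barrier, counted from the reactant at its lowest located minimum, by 3.7 kcal/mol. For the remaining single point, in electronic energy in the gas phase, the change from B3LYP-D3(BJ)/def2-SVP to ωB97X-D/def2-SVP//B3LYP-D3(BJ)/def2-SVP raises the barrier, counted from the reactant at its lowest located minimum, by 1.6 kcal/mol.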